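I keep seeing several numbers for this step, so which one is the barrier?

The bonds to be made and broken stand in the reaction as drawn: `O=c1[nH]c2cc(Cl)c(-n3ccc([CH:8]=[O:6])c3)cc2c(=O)n1O.C/[CH:4]=[CH:5]/[N:9]1CCC[C@H]1[C:2](=O)[OH:1]>>C[C@@H:4]([C@H:8](c1ccn(-c2cc3c(=O)n(O)c(=O)[nH]c3cc2Cl)c1)[OH:6])/[CH:5]=[N+:9]1\CCC[C@H]1[C:2](=O)[O-:1]`. C8-C4 forms, O6-H1 forms and H1-O1 breaks. C5-C4 drops to a single bond, N9-C5 rises to a double bond and O6-C8 drops to a single bond. The substrate brings C8 and O6, the aldehyde group; the propanal proline enamine brings C4, which bears a methyl group, then C5, N9 and the acid group with C2, O1 and H1. In the reactants H1 is bonded to O1; in the product it is bonded to O6, with a positive formal charge on N9 and a negative one on O1. The drawing shows an addition of a proline enamine to an aldehyde.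

So your question splits up. How high is the saddle point in bare electronic energy? What happens to that number when the kind of energy changes? What happens when the zero of the count changes? And where does the step come out?

To have one number to talk about, note that the zero is the separated molecules, the scale gas-phase electronic energy, unless said otherwise. A neural network potential, OrbMol v2, supplied both geometries and energies. The calculation gives the saddle point a barrier that comes to 5.2 kcal/mol in electronic energy above the separated molecules. Only one starting conformer was followed.

The treatment of low modes after Grimme gives each vibration an entropy between that of a harmonic oscillator and that of a free rotor, nearer the rotor the softer the vibration, and leaves zero-point energy and enthalpy harmonic. The saddle point then carries a barrier that comes to 20.9 kcal/mol in free energy (298 K, 1 atm, low modes after Grimme) above the separated molecules. Put as a shift, going from electronic energy to free energy raises the barrier, counted from the separated molecules, by 15.7 kcal/mol. Most of that rise is the price of joining two freely moving molecules into one.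

Now the count itself. Two molecules that react can be counted apart, as above, or from the minimum in which they lie together. Counted this second way, the saddle point has a barrier that comes to 16.4 kcal/mol in electronic energy above the complex of the two partners. Counted from the complex of the two partners the barrier in electronic energy is 11.2 kcal/mol higher than counted from the separated molecules. The free-energy figure on this zero is a barrier that comes to 17.3 kcal/mol in free energy above the complex of the two partners.

The step itself has a reaction energy that comes to 4.4 kcal/mol in electronic energy between the minima at the two ends of the path (a count from the complex of the reactants, not from the separated molecules). The potential was fitted to reproduce ωB97M-V/def2-TZVPD. To match DFT on steps of this kind, the energy of the saddle point was lowered by three tenths of a kcal/mol.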